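What barrier does the step `[N-:8]=[N+:2]=[N-:6].Cc1ccc([CH2:5][S+:1](C)C)cc1>>Cc1ccc([CH2:5][N:8]=[N+:2]=[N-:6])cc1.C[S:1]C` have, and what does its transition state look like? The forecaster could see the structures, the bonds that change, the level and the medium; it could see no number of the calculation. As drawn, from left to right, this step is a bimolecular nucleophilic substitution at an onium salt by an anion. Partner A is `[N-:8]=[N+:2]=[N-:6]`, which bears N2, N6 and N8, and partner B is `Cc1ccc([CH2:5][S+:1](C)C)cc1`, which bears S1 and C5. In partner A, N8 is a terminal nitrogen joined to N2, and N2 is joined to N6 at the other end. In partner B, C5 is the methylene carbon between the para-tolyl ring and S1, and S1 carries two methyl groups and the formal positive charge. As drawn, N8-C5 forms and C5-S1 breaks. The products are `Cc1ccc(CN=[N+]=[N-])cc1` and `CSC`.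

The forecaster pictured N8 attacking C5 from the side opposite S1. It reasoned that the para-tolyl ring should conjugate with the developing p orbital at C5 and lower the barrier. The forecaster expected the positively charged sulfur to be an excellent leaving group, since its departure would turn a cation into a neutral sulfide. It reasoned that N8 should be strongly nucleophilic at the end of a small, linear, delocalized anion. The forecaster reasoned that anion and cation combining to two neutrals should release energy, and that the transition state should be central. The forecaster guessed the two lengths at the transition state by stretching from the usual single-bond lengths of the carbon-sulfur and nitrogen-carbon bonds. The forecaster inferred its barrier from the polar continuum and from a starting complex that would already be an ion pair.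

The calculation locates a transition state with a single imaginary frequency of 260i cm-1 and an angle N8-C5-S1 of 161° at the transition state. Of the stretching of the two forming and breaking bonds in the imaginary mode, N8-C5 makes up 57%. Across the path the breaking bond spans C5-S1 at 1.85 Å at the reactant end of the path and C5-S1 at 2.53 Å at the transition state. The forecast of 2.35 Å for C5-S1 turned out 0.18 Å too short. The forming bond shows N8-C5 at 1.49 Å at the product end of the path and N8-C5 at 2.37 Å at the transition state. The forecast of 2.15 Å for N8-C5 turned out 0.22 Å too short.

How far have the bonds come at the transition state? By bond order is meant the Wiberg bond order in the IAO basis, by charge the IAO charge, at B3LYP-D3(BJ)/ma-def2-SVP (with p functions on hydrogen). The optimised structure carries a bond order of 0.20 for N8-C5 at the transition state and a bond order of 0.35 for C5-S1. Within partner A it has a bond order of 1.86 for N8-N2 and a bond order of 1.99 for N2-N6. N8-C5 has made 21% of its change in bond order, and C5-S1 has made 62% of its change in bond order. The two forming and breaking bonds have made 42% of their change in bond order on average. The blind forecast that the transition state would be central holds: the transition state is central.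

Next come the charges, atom by atom. The calculation assigns a charge of -0.62 e on N8 at the reactant end of the path and a charge of -0.54 e on N8 at the transition state. For the carbon under attack it assigns a charge of -0.33 e on C5 at the reactant end of the path and a charge of -0.13 e on C5 at the transition state. The leaving sulfur carries a charge of 0.72 e on S1 at the reactant end of the path and a charge of 0.29 e on S1 at the transition state. Counted by partner, partner A has given up 0.25 e of charge at the transition state, and partner B has taken up 0.25 e of charge at the transition state.

That leaves the energies. For these, unless something else is named, an energy here is an electronic energy at ωB97M-V/def2-TZVP on geometries from B3LYP-D3(BJ)/ma-def2-SVP (with p functions on hydrogen) in a conductor-like polarizable continuum model of acetonitrile and a barrier is counted from the complex of the two partners; the geometries were optimised in that medium too. The step as a whole comes with a reaction energy of -11.3 kcal/mol at ωB97M-V/def2-TZVP//B3LYP-D3(BJ)/ma-def2-SVP (with p functions on hydrogen) in a conductor-like polarizable continuum model of acetonitrile, in electronic energy, between the minima at the two ends of the path. At the top of the path the calculation gives a barrier of 21.7 kcal/mol at ωB97M-V/def2-TZVP//B3LYP-D3(BJ)/ma-def2-SVP (with p functions on hydrogen) in a conductor-like polarizable continuum model of acetonitrile, in electronic energy, above the complex of the two partners. The blind forecast of 17.0 kcal/mol for the barrier in electronic energy above the complex of the two partners at ωB97M-V/def2-TZVP//B3LYP-D3(BJ)/ma-def2-SVP (with p functions on hydrogen) in a conductor-like polarizable continuum model of acetonitrile turned out 4.7 kcal/mol too low.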